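Look at what sits on the reacting atoms of this reaction: `C[Si:5](C)(C)[N:8]1CC[C@@H](C(F)(F)F)[C:7]1=[O:1]>>C[Si:5](C)(C)[O:1][C:7]1=[N:8]CC[C@H]1C(F)(F)F`. What does Si5 carry? Three methyl groups, and its fourth bond runs to N8 on the left-hand side. What does N8 carry? Besides the silicon, it holds a ring methylene group and the carbonyl carbon C7. And C7? It is double-bonded to O1, joined to N8, and joined on its other side to a ring carbon that bears one hydrogen and a trifluoromethyl group. The trifluoromethyl group therefore stands on the ring carbon next to C7.

What is the left-hand molecule as a whole? It is a cyclic amide with a trimethylsilyl group on its nitrogen. Count the ring: N8, two methylene carbons, the carbon with the trifluoromethyl group, and C7, five atoms in all.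

As drawn, from left to right, this step is a 1,3-shift of a silyl group from nitrogen to oxygen.

What does that take, bond by bond? Si5-O1 forms. Si5-N8 breaks. N8-C7 rises to a double bond. C7-O1 drops to a single bond. These are the four bonds that change, and they run among just four atoms: Si5, O1, C7 and N8.

What do you have on the right-hand side? The ring is still there with its five atoms, now with a double bond inside it between C7 and N8. O1 stands outside the ring as a single-bonded link between C7 and Si5, and the trimethylsilyl group sits on that oxygen. N8 now has two neighbours, C7 and a methylene carbon, and carries nothing outside the ring. The carbon with the trifluoromethyl group keeps its hydrogen and that group, and Si5 keeps its three methyl groups.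

Which two bonds carry the shift itself? Si5-N8 and Si5-O1, and both of them end at the silicon, which passes from N8 to O1 with its three methyl groups.

Energies are electronic, at B3LYP-D3(BJ)/def2-SVP in the gas phase, counted from the minimum at the reactant end of the path; how far a bond has come means the share made of its change in Wiberg bond order between the path's two ends. The barrier comes to 28.3 kcal/mol, the reaction energy to +6.7 kcal/mol. At the saddle point Si5-O1 measures 2.05 Å (bond order 0.37) and Si5-N8 measures 2.09 Å (bond order 0.43). On the mean the two forming and breaking bonds have come 49% of their way at the saddle point; the 75 steps of its class computed alike show a median of 50%, eight of ten between 47% and 55%: this step lies inside that span. Halved at the median of their reaction energies, +4.7 kcal/mol, these steps show a median of 48% at the saddle points of the less uphill half and of 51% in the other half: in this class the bonds have come less far at the saddle points of the less uphill steps; this step is of the more uphill half. Beside two other classes computed alike, from the most downhill on, each with its median reaction energy and the median of how far the bonds have come at its saddle points: a 1,3-dipolar cycloaddition of a nitrile sulfide to an alkyne, 357 steps: -75.0 kcal/mol, 18%; a [3,3]-sigmatropic rearrangement of an allylic cyanate or thiocyanate to an isocyanate or isothiocyanate, 162 steps: -29.8 kcal/mol, 38%; this step's class, 75 steps: +4.7 kcal/mol, 50%. On a next step of this step's class allow for 5 points to either side of the class's median: eight of ten or more of its steps lie within that; less far the less uphill that next step is.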